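`C[Si](C)(C)[N:4]=[N+:8]=[N-:7].CC(=O)[C:2](C)=[CH2:3]`

Two bonds have to be made in this reaction, N4-C2 and N7-C3, and no bond is drawn as broken. The partners are the silyl azide `C[Si](C)(C)[N:4]=[N+:8]=[N-:7]` and the enone `CC(=O)[C:2](C)=[CH2:3]`. In the azide, N4 carries the trimethylsilyl group, N8 is the middle nitrogen with the formal positive charge, and N7 is the terminal nitrogen with the formal negative charge. In the enone, C2 bears a methyl group and the acetyl group, and C3 is the methylene end of the double bond. The product `CC(=O)[C@:2]1(C)[N:4]([Si](C)(C)C)[N:8]=[N:7][CH2:3]1` is a five-membered ring in which N4, N8, N7, C3 and C2 are joined in that sequence. As drawn, C2-C3 drops to a single bond, N4-N8 drops to a single bond, and the N8-N7 link remains a double bond in the drawing. C2 becomes a quaternary stereocentre, attached to the silylated nitrogen.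

The drawn structures leave several matters open. Does the ring close in one passage or through an intermediate? Where on the path does the transition state lie? How far has each of the two new bonds come at a given point? How high is the barrier? The calculation treats the arrangement in which the reacting atoms form a ring of five atoms at the transition state, with the enone s-trans.

Two conventions are needed for what comes next. On the bonding side, bond orders are Wiberg bond orders in the IAO basis. On the energy side, what follows is electronic energy at B3LYP-D3(BJ)/def2-SVP in the gas phase wherever nothing else is named, with each barrier counted from the complex of the two partners.

The reactant end of the path is the place to look at the two contacts between nitrogen and carbon, where the azide termini face the two olefinic carbons: at 1% of the stretch of the path in which the bonds change the electronic energy at B3LYP-D3(BJ)/def2-SVP in the gas phase is 9.6 kcal/mol above the complex of the two partners, with N4-C2 at 2.54 Å (bond order 0.04), N7-C3 at 2.55 Å (0.06).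

On the overall form of the profile, the path runs in one stage. As to the location of the saddle point, the transition state comes at 48% of the stretch of the path in which the bonds change, and judged by how far the bond changes have come, the transition state is central. The geometry to inspect there is again the pair of nitrogen-carbon contacts: at 48% of the stretch of the path in which the bonds change the electronic energy at B3LYP-D3(BJ)/def2-SVP in the gas phase is 22.5 kcal/mol above the complex of the two partners, with N4-C2 at 2.15 Å (bond order 0.32), N7-C3 at 1.98 Å (0.47).

How do the two new bonds progress along the path? For the bond to the substituted carbon, N4-C2 reaches half of its change at 61% of the stretch of the path in which the bonds change. For the bond to the methylene carbon, N7-C3 reaches half of its change at 50% of that stretch.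

The height of the saddle point comes out as a 22.5 kcal/mol barrier in electronic energy above the complex of the two partners at B3LYP-D3(BJ)/def2-SVP in the gas phase. A single-point evaluation on the same geometries yields a 25.8 kcal/mol barrier in electronic energy above the complex of the two partners at ωB97M-V/def2-TZVP//B3LYP-D3(BJ)/def2-SVP in the gas phase.

What remains is the product end, where the five-membered ring is to be examined for the lengths of its two new bonds and for its energy: at 100% of the stretch of the path in which the bonds change the electronic energy at B3LYP-D3(BJ)/def2-SVP in the gas phase is 2.8 kcal/mol below the complex of the two partners, with N4-C2 at 1.61 Å (bond order 0.86), N7-C3 at 1.50 Å (0.98).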